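Student: Which atoms of these two molecules end up bonded to each other, and what margin do I keep on a further step of the same class?

Tutor: Start with the groups at the reacting atoms, and read them from the drawing: `CCC(=O)[N-:9][N+:2](C)=[CH2:4].c1csc([C:1]#[CH:5])c1>>CCC(=O)[N:9]1[N:2](C)[CH2:4][C:1](c2cccs2)=[CH:5]1`. As drawn, from left to right, this step is a 1,3-dipolar cycloaddition of an azomethine imine to an alkyne. The azomethine imine has a chain of three atoms, N9, N2 and C4. N9 carries a negative formal charge and bears a propanoyl group through its carbonyl carbon. N2 carries a positive formal charge, bears a methyl group and is joined to N9 by a single bond. C4 is a methylene end, double-bonded to N2. The alkyne is a thiophene with an ethynyl group on the ring carbon next to sulfur. C1 bears that thiophene ring, and C5, at the other end of the triple bond, bears one hydrogen. On the product side stands one neutral molecule: a five-membered ring of two nitrogens and three carbons, with one carbon-carbon double bond in it and the thiophene ring as a substituent. Two bonds are new there. C4-C1 forms between the methylene carbon and the alkyne carbon that bears the thiophene ring. N9-C5 forms between the acylated nitrogen and the alkyne carbon that bears the hydrogen. As drawn, no bond is gone. C4-N2 drops to a single bond, and C1-C5 drops to a double bond. Each nitrogen has three neighbours in the product: N2 has C4, N9 and its methyl group, and N9 has N2, C5 and the carbonyl carbon. One set of geometries, optimised at B3LYP-D3(BJ)/def2-SVP, serves both levels; each reaction energy is taken between the separate, relaxed molecules of the two sides; the energies are electronic, in the gas phase. From B3LYP/def2-SVP to B3LYP-D3(BJ)/def2-SVP this step's reaction energy goes from -57.7 kcal/mol to -66.0 kcal/mol; that is a shift of -8.3 kcal/mol. For this class (137 counted steps), the same change of level shifts the reaction energy by -7.9 kcal/mol in the median, by -9.4 kcal/mol to -6.8 kcal/mol in eight of ten; this step is among those counted and lies inside that span. For a further step of this class, its reaction energy at B3LYP/def2-SVP less 7.9 kcal/mol stands for the one at B3LYP-D3(BJ)/def2-SVP; the margin is 1.5 kcal/mol (how far the span above reaches from its median); the margin tells how well the one level can stand in for the other in this class, not how accurate either is. Applied to this step, the rule turns -57.7 kcal/mol into -65.6 kcal/mol (less 7.9 kcal/mol), where B3LYP-D3(BJ)/def2-SVP gives -66.0 kcal/mol; the difference, 0.4 kcal/mol, is inside the margin.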